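Two bonds have to form in `O=C1CC[N+:1](=[CH2:7])[N-:5]1.C1C[C:2](=[O:8])C1>>O=C1CC[N:1]2[CH2:7][C:2]3(CCC3)[O:8][N:5]12`: C7-C2 and N5-O8. C7-N1 drops to a single bond, and C2-O8 drops to a single bond. As drawn, from left to right, this step is a 1,3-dipolar cycloaddition of an azomethine imine to a carbonyl group. This way round is computed here as a rival to the other one; whether partners of these two kinds take it in an experiment is not said here. Partner A is `[CH2:7]=[N+:1]1CCC(=O)[N-:5]1`, which bears N1, N5 and C7, and partner B is `[O:8]=[C:2]1CCC1`, which bears C2 and O8.

Partner A is a five-membered ring with a carbonyl group in it. Its atom N1 carries the positive formal charge and the methylene end C7, while N5, bonded to N1 and to the carbonyl carbon, carries the negative formal charge. Partner B is a four-membered ring ketone. C2 is its carbonyl carbon, flanked by two ring methylene groups, and O8 is its oxygen. C7 is joined to N1 and N5 is joined to N1, so a new ring closes through C2 and O8. The product holds this new five-membered ring beside the old one, and the four-membered ring remains.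

Three matters stay open from the drawing. Do the two new bonds form at one pace? Which partner gives up electrons? What does it cost to bring both partners into shape?

The calculation locates a saddle point with a single imaginary frequency of 162i cm-1. Its geometry has C7-C2 at 1.74 Å and N5-O8 at 2.19 Å at the transition state. The path ends with C7-C2 at 1.56 Å at the product end of the path and N5-O8 at 1.55 Å.

How far has each bond come? Here the bond orders are of Wiberg's kind, in the IAO basis and the charges are IAO charges, at B3LYP-D3(BJ)/def2-SVP. In the optimised structure, the bond order of N5-O8 at the transition state, 0.29, is smaller than that of C7-C2, 0.69. Put as progress, C7-C2 has made 73% of its change in bond order at the transition state, and N5-O8 has made 35% of its change in bond order. At the transition state, N5-O8 is less advanced than C7-C2. And the two drawn double bonds? The same structure has a C7-N1 bond order of 1.14 at the transition state and a C2-O8 bond order of 1.35.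

Where does this structure stand between the two ends of the path? The saddle point is central. Across both new bonds, the two forming bonds have made 54% of their change in bond order on average at the transition state.

Now the electrons. Partner A has given up 0.29 e of charge at the transition state, and partner B has taken up 0.29 e of charge at the transition state. On the nitrogen that receives O8, the calculation has N5 with a charge of -0.35 e at the reactant end of the path and N5 with a charge of -0.16 e at the transition state.

How high is the climb to this point? For the energies, barriers are counted from the separated molecules; unless something else is named they are given in electronic energy, in the gas phase, at ωB97M-V/def2-TZVP//B3LYP-D3(BJ)/def2-SVP. The computed height is a 23.3 kcal/mol barrier in electronic energy above the separated molecules at ωB97M-V/def2-TZVP//B3LYP-D3(BJ)/def2-SVP in the gas phase.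

What does each partner pay on the way up? The electronic distortion energy of partner A at B3LYP-D3(BJ)/def2-SVP in the gas phase, 25.5 kcal/mol, and that of partner B, 26.5 kcal/mol, are about the same. The 25.5 kcal/mol of electronic energy to distort partner A, the 26.5 kcal/mol of electronic energy to distort partner B and the electronic interaction energy of -32.9 kcal/mol between them add up to the barrier of 19.1 kcal/mol in electronic energy above the separated molecules at B3LYP-D3(BJ)/def2-SVP in the gas phase.

Where does the step end? The two sides stand apart by a reaction energy in electronic energy between the separate, relaxed molecules of the two sides at ωB97M-V/def2-TZVP//B3LYP-D3(BJ)/def2-SVP in the gas phase that comes to 11.1 kcal/mol.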